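`C[N:5]=[N+:7]=[N-:2].CCOC(=O)[CH:6]=[C:8](C)C`

Two alkenes meet the same azide, `CN=[N+]=[N-]`, and each carries two methyl groups on C8. In `C[N:5]=[N+:7]=[N-:2].CCOC(=O)[CH:6]=[C:8](C)C>>CCOC(=O)[C@H:6]1[N:2]=[N:7][N:5](C)[C:8]1(C)C` the alkene carbon C6 carries an ethoxycarbonyl group, and in `C[N:5]=[N+:7]=[N-:2].CC(C)O[CH:6]=[C:8](C)C>>CC(C)O[C@@H:6]1[N:2]=[N:7][N:5](C)[C:8]1(C)C` the same carbon carries an isopropoxy group. In both drawings N5-C8 and N2-C6 form, and a ring of five atoms closes, with N7 between N5 and N2. The varied group sits directly on C6, an atom that gains a bond. C8, the other carbon of the double bond, keeps the same substituents in both alkenes.

The forecaster reasoned that any difference would have to come from the electronic match between azide and alkene. It expected the ester group to withdraw electrons from the double bond and to strengthen the main orbital interaction with the azide. The isopropoxy group was thought to do the opposite. The forecaster argued that the isopropoxy alkene would have to react through a mismatched sense of polarisation. The forecaster concluded that the ethoxycarbonyl member would have the lower barrier, and it guessed a size for the gap.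

Throughout, energies are given in electronic energy at ωB97M-V/def2-TZVP//B3LYP-D3(BJ)/def2-SVP in the gas phase and a barrier is counted from the separated molecules, unless something else is named. On the order of the two members, the blind forecast that the ethoxycarbonyl member would have the lower barrier holds: the barrier in electronic energy above the separated molecules at ωB97M-V/def2-TZVP//B3LYP-D3(BJ)/def2-SVP in the gas phase for the isopropoxy member, 22.4 kcal/mol, is higher than that for the ethoxycarbonyl member, 18.3 kcal/mol. The blind forecast of 4.0 kcal/mol for the gap by which the ethoxycarbonyl member would lie below the other, both barriers taken in electronic energy above the separated molecules at ωB97M-V/def2-TZVP//B3LYP-D3(BJ)/def2-SVP in the gas phase, came out 0.1 kcal/mol too small, which counts as a hit. In the calculation, the barrier in electronic energy above the separated molecules at ωB97M-V/def2-TZVP//B3LYP-D3(BJ)/def2-SVP in the gas phase of the isopropoxy member lies 4.1 kcal/mol above that of the ethoxycarbonyl member.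

For the transition states, the charges are IAO charges and the bond orders are of Wiberg's kind, in the IAO basis, at B3LYP-D3(BJ)/def2-SVP. Both saddle points can now be read bond by bond. The transition state is early in both members, and the two members are about the same in the mean share of their change in bond order that the two forming bonds have made and the synchronicity, all at the transition state. Within a single member, N5-C8 and N2-C6 are about equally far along at the transition state of the ethoxycarbonyl member.

The varied group stands on C6. The bond to ask about next is N2-C6. At its carbon end, the charge on C6 at the transition state of the isopropoxy member, 0.05 e, is more positive than that at the transition state of the ethoxycarbonyl member, -0.23 e. At its nitrogen end, the charge on N2 at the transition state of the ethoxycarbonyl member, -0.15 e, is more positive than that at the transition state of the isopropoxy member, -0.22 e. The other new bond is N5-C8. On its nitrogen, the charge on N5 at the transition state of the ethoxycarbonyl member, -0.19 e, is more positive than that at the transition state of the isopropoxy member, -0.22 e.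

The step ends in the rings `CCOC(=O)[C@H]1N=NN(C)C1(C)C` and `CC(C)O[C@@H]1N=NN(C)C1(C)C`. Over the whole step, the reaction energy in electronic energy between the separate, relaxed molecules of the two sides at ωB97M-V/def2-TZVP//B3LYP-D3(BJ)/def2-SVP in the gas phase for the isopropoxy member, -32.2 kcal/mol, is lower than that for the ethoxycarbonyl member, -27.1 kcal/mol.

The remaining atom is C8, the carbon with the two methyl groups. The charge on C8 at the transition state of the isopropoxy member, 0.04 e, is more negative than that at the transition state of the ethoxycarbonyl member, 0.11 e. Does the charge on C8 go along with the barrier in this pair?

In this pair the lower barrier in electronic energy above the separated molecules at ωB97M-V/def2-TZVP//B3LYP-D3(BJ)/def2-SVP in the gas phase goes with the more positive charge on C8 at the transition state.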